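Which bonds have to be made and broken in `CC[S@@:2]([CH2:3][CH3:8])=[N:4]C(=O)C(OC)OC>>[CH2:8]=[CH2:3].CC[S:2][NH:4]C(=O)C(OC)OC`? You make H8-N4, and you break H8-C8 and C3-S2. The step drawn here, read from left to right, is a syn elimination of a sulfilimine over five centres, the nitrogen taking the beta hydrogen, giving an alkene and a sulfenamide.

What is the reactant? It is the sulfilimine `CC[S:2]([CH2:3][CH3:8])=[N:4]C(=O)C(OC)OC`, in which S2 carries two ethyl groups and a double bond to N4. Where do the labels sit? C3 is the methylene carbon of one ethyl group, bonded to S2, and C8 is the methyl carbon of that same group, bearing H8. What does N4 carry besides S2? It carries an acyl group, whose carbonyl carbon is bonded to a carbon with one hydrogen and two methoxy groups. Now take H8: it passes from C8 to N4. The two carbons leave as ethene, `[CH2:8]=[CH2:3]`, in which C8-C3 rises to a double bond. And the second product? That is the sulfenamide `CC[S:2][NH:4]C(=O)C(OC)OC`, in which S2 has one ethyl group and a single bond to N4, and N4 bears the former H8 and the acyl group.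

Each barrier stands above the reactant at its lowest located minimum; every structure stays as optimised in the gas phase; a solvent model changes the energy alone; the barriers told here are electronic energies, all at B3LYP-D3(BJ)/def2-SVP. This step's barrier is 22.7 kcal/mol in the gas phase and 25.0 kcal/mol in a conductor-like polarizable continuum model of toluene, a shift of +2.3 kcal/mol with the change of medium. Among the steps counted for the class, 75 in all, the same change of medium shifts the barrier by +1.7 kcal/mol in the median, and by +0.7 kcal/mol to +2.5 kcal/mol in eight of ten; this step, itself counted, lies within that span. When a further step of the class is taken up, the class's rule gives that step's barrier in the conductor-like model of toluene as the one in the gas phase plus 1.7 kcal/mol, in most cases within 1.0 kcal/mol, the span's greatest distance from the median; such a margin leaves the continuum model's own error aside; with 1.0 kcal/mol of margin on 1.7 kcal/mol, eight cases of ten share the sign of the shift, while its size runs from +0.7 kcal/mol to +2.5 kcal/mol. For the step at hand, 22.7 kcal/mol plus 1.7 kcal/mol gives 24.4 kcal/mol; in the conductor-like model of toluene the calculation finds 25.0 kcal/mol, a distance of 0.6 kcal/mol, inside the margin; the barrier in the gas phase, left as it is, lies 2.3 kcal/mol from the value computed in the conductor-like model of toluene.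

How often such an estimate holds was counted on some computed cases of the class; for further cases it may hold less often.

With the geometries unchanged, a better level, ωB97M-V/def2-TZVP, gives this step a gas-phase barrier of 34.4 kcal/mol.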